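Two molecules meet here. The diene `O=[N+]([O-])/[CH:2]=[CH:3]/[CH:7]=[CH2:9]` has its nitro group on C2, at one end of the carbon chain. Its four carbons run C2, C3, C7, C9, with one double bond joining C2 and C3 and another joining C7 and C9. The other end, C9, is a methylene end with no substituent. The imine `C/[N:6]=[CH:8]/C1OCCO1` has a methyl group on N6 and a dioxolanyl group on C8, a five-membered ring with two oxygens. The carbon between those two oxygens is the one bonded to C8, and a double bond joins N6 and C8.

Which bonds can form between them? The imine can add across the ends of the diene in two senses, and both close a six-membered ring holding N6, C8 and the four diene carbons. In the meta sense, drawn for the endo meta path as `O=[N+]([O-])/[CH:2]=[CH:3]/[CH:7]=[CH2:9].C/[N:6]=[CH:8]/C1OCCO1>>C[N:6]1[C@@H:2]([N+](=O)[O-])[CH:3]=[CH:7][CH2:9][C@H:8]1C1OCCO1`, C9-C8 forms and C2-N6 forms. In the ortho sense, drawn for the exo ortho path as `O=[N+]([O-])/[CH:2]=[CH:3]/[CH:7]=[CH2:9].C/[N:6]=[CH:8]/C1OCCO1>>C[N:6]1[CH2:9][CH:7]=[CH:3][C@@H:2]([N+](=O)[O-])[C@@H:8]1C1OCCO1`, C2-C8 forms and C9-N6 forms. In each product C3-C7 rises to a double bond, while C2-C3, C7-C9 and C8-N6 each drop to a single bond. Each sense then splits into an endo and an exo path. The products of a pair are diastereomers: `CN1[C@H](C2OCCO2)CC=C[C@@H]1[N+](=O)[O-]` and `CN1[C@@H](C2OCCO2)CC=C[C@@H]1[N+](=O)[O-]` on the meta side, `CN1CC=C[C@@H]([N+](=O)[O-])[C@@H]1C1OCCO1` and `CN1CC=C[C@H]([N+](=O)[O-])[C@@H]1C1OCCO1` on the ortho side.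

What would one expect from the structures alone? The forecaster reasoned that the nitro group would drain electron density from the diene and make the imine the electron-rich partner. The forecaster expected that N6 would attack C9 as the most electrophilic carbon of the diene. The forecaster judged that an attack of N6 on C2 would be unfavourable, with the nitro group and the amine nitrogen ending up on one carbon. The forecaster thought that both ortho paths would lie below both meta paths. The forecaster reasoned that the dioxolanyl ring would offer the endo arrangement no stabilising overlap, and it expected that exo would lie below endo on each side. The expected row would run exo ortho, endo ortho, exo meta, endo meta.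

Energies are given in electronic energy at ωB97M-V/def2-TZVP//B3LYP-D3(BJ)/def2-SVP in the gas phase and a barrier is counted from the separated molecules, unless something else is named. Concerning the four barriers, the blind forecast that the barriers would rise in the order the exo ortho path, the endo ortho path, the exo meta path and the endo meta path does not hold: in rising order of the barrier in electronic energy above the separated molecules at ωB97M-V/def2-TZVP//B3LYP-D3(BJ)/def2-SVP in the gas phase: the exo ortho path, 16.2 kcal/mol; the exo meta path, 18.5 kcal/mol; the endo ortho path, 21.7 kcal/mol; the endo meta path, 23.1 kcal/mol.

What do the four transition states look like? One convention comes here: bond orders are Wiberg bond orders in the IAO basis and charges are IAO charges, at B3LYP-D3(BJ)/def2-SVP. In each of them the reacting atoms form a ring of six atoms. The optimised geometry on the meta side shows lengths of 2.09 Å for C9-C8 and 2.13 Å for C2-N6 at the transition state of the endo meta path, and the transition state of the endo meta path is early.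

On the ortho side, the exo structure shows lengths of 2.50 Å for C2-C8 and 1.95 Å for C9-N6 at the transition state of the exo ortho path. At the transition state of the exo ortho path, C2-C8 is less advanced than C9-N6, and the transition state of the exo ortho path is early.

The exo structure on the meta side shows lengths of 2.21 Å for C9-C8 and 2.02 Å for C2-N6 at the transition state of the exo meta path. At the transition state of the exo meta path, C2-N6 and C9-C8 are about equally far along, and the transition state of the exo meta path is central. The endo structure on the ortho side shows lengths of 2.27 Å for C2-C8 and 2.02 Å for C9-N6 at the transition state of the endo ortho path, and the transition state of the endo ortho path is early.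

How do the exo paths compare? In the calculation, the exo ortho path is favoured over the exo meta path, of the paths computed. Setting these two side by side, the barrier in electronic energy above the separated molecules at ωB97M-V/def2-TZVP//B3LYP-D3(BJ)/def2-SVP in the gas phase of the exo ortho path lies 2.3 kcal/mol below that of the exo meta path. Within the ortho pair, the barrier in electronic energy above the separated molecules at ωB97M-V/def2-TZVP//B3LYP-D3(BJ)/def2-SVP in the gas phase of the endo ortho path lies 5.5 kcal/mol above that of the exo ortho path.

How do the four reactions compare overall? Between starting molecules and products, in rising order of the reaction energy in electronic energy between the separate, relaxed molecules of the two sides at ωB97M-V/def2-TZVP//B3LYP-D3(BJ)/def2-SVP in the gas phase: the endo meta path, -41.0 kcal/mol, and the exo meta path, -40.4 kcal/mol, about the same; the exo ortho path, -37.2 kcal/mol; the endo ortho path, -34.8 kcal/mol.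

What happens at the imine nitrogen? The four saddle points can be ranked by N6: in rising order of the charge on N6 at the transition state: the endo meta path, -0.28 e; the endo ortho path, -0.24 e, and the exo meta path, -0.24 e, about the same; the exo ortho path, -0.20 e.

Does the charge on N6 at the transition state go along with the barrier here?

Among the four paths, in every pair that differs in both, the lower barrier in electronic energy above the separated molecules at ωB97M-V/def2-TZVP//B3LYP-D3(BJ)/def2-SVP in the gas phase goes with the less negative charge on N6 at the transition state; in one further pair the barrier differs though that charge does not.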